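`[H]/N=[CH:5]/[CH:2]=C.[H]/N=[C:3](\C)[NH2:7]`

Four atoms, C2, C3, N7 and C5, make up the ring of the reacting atoms at the saddle point. The reaction as drawn is `[H]/N=[CH:5]/[CH:2]=C.[H]/N=[C:3](\C)[NH2:7]>>[H]/N=[C:3](\C)[CH:2]=C.[H]/N=[CH:5]/[NH2:7]`. A class here gathers steps in which the same bonds change; in this step a carbon-carbon bond forms, a carbon-nitrogen bond forms, a carbon-carbon bond breaks and a carbon-nitrogen bond breaks; its fellow members are steps that start from two molecules, from a public data set, recomputed here. The class takes in which changing bonds share an atom and leaves out all else in a structure; in size the members go up to 10 non-hydrogen atoms.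

What are the two molecules? `[H]/N=[CH:5]/[CH:2]=C` is an open chain of three carbons and one nitrogen: an imine nitrogen with its hydrogen is double-bonded to C5, C5 is joined to C2, and C2 is double-bonded to a terminal methylene. `[H]/N=[C:3](\C)[NH2:7]` is an amidine: C3 carries a methyl group, a double bond to an imine nitrogen and a single bond to the amino nitrogen N7.

What sits at the reacting atoms? C5 and C2 bear one hydrogen each, N7 bears two hydrogens, and C3 bears none.

Which bonds change, and between which atoms? Two bonds break: C5-C2, between the imine carbon and the vinyl group of the chain, and C3-N7, between the amidine carbon and its amino group. Two bonds form: C3-C2 and N7-C5.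

What is new in the products? `[H]/N=[C:3](\C)[CH:2]=C` has the new bond C3-C2, and C3 now bears the methyl group, its imine nitrogen and the vinyl group. `[H]/N=[CH:5]/[NH2:7]` has the new bond N7-C5, and C5 now bears its hydrogen, its imine nitrogen and the amino group.

One level throughout, B3LYP-D3(BJ)/def2-SVP, geometries and harmonic frequencies included; 298.15 K, ideal gases at 1 atm each; in this class two molecules meet at the saddle point; each barrier is taken from the separated molecules. Zero-point energy, thermal enthalpy and entropy all change on the way up; the first two changes, and minus the temperature times the third, make the electronic barrier a free energy of activation. In electronic energy the barrier is 77.1 kcal/mol, in free energy 90.7 kcal/mol: this step's correction comes to +13.6 kcal/mol. At the saddle point the two partners travel and tumble as one body; the free motion that is lost shows in the entropy term, +14.0 kcal/mol by itself. 34 steps counted for the class: a median correction of +13.6 kcal/mol, four in five between +12.4 kcal/mol and +15.6 kcal/mol; this step's correction lies inside that range. With only the electronic barrier of a further step in hand: add 13.6 kcal/mol, keep 2.0 kcal/mol as margin; at least four of five counted steps lay inside. 77.1 kcal/mol plus 13.6 kcal/mol makes 90.7 kcal/mol; computed: 90.7 kcal/mol; the gap, 0.0 kcal/mol, lies inside the margin.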